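How far along must two new bonds be at the top of the barrier that closes this ring?

Nothing can be judged until the structures are on the table. The step runs `CS(=O)(=O)[N:4]=[N+:7]=[N-:1].FC(F)(F)[C:9]#[C:3]C(F)(F)F>>CS(=O)(=O)[n:4]1[n:7][n:1][c:3](C(F)(F)F)[c:9]1C(F)(F)F`.

The step drawn here, read from left to right, is a 1,3-dipolar cycloaddition of an azide to an alkyne.

Partner A is `CS(=O)(=O)[N:4]=[N+:7]=[N-:1]`, which bears N1, N4 and N7, and partner B is `FC(F)(F)[C:9]#[C:3]C(F)(F)F`, which bears C3 and C9.

Begin with what the drawing alone can tell. N4 carries the sulfonyl group, N7 is the central nitrogen and N1 the terminal one. C3 and C9 are joined by a triple bond, and each bears a trifluoromethyl group. N4-C9 forms and N1-C3 forms. The product is a five-membered ring of three nitrogens and two carbons, and the sulfonyl group and both trifluoromethyl groups stay on it.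

The drawing leaves several questions open, and they stay open until there is a number for each. Do the two new bonds grow at one pace, or does one run ahead? Which partner gives up electrons on the way? What does it cost to bend each molecule into shape, and how high is the climb?

Distances are the plainest thing to ask of a saddle point. The optimised structure there has N4-C9 at 2.15 Å and N1-C3 at 2.17 Å at the transition state. The yardstick is the finished ring: the path ends with N4-C9 measuring 1.37 Å at the product end of the path and N1-C3 measuring 1.36 Å.

How much of each bond exists at the saddle point? A distance answers that only indirectly, so bond orders are needed. The bond orders are of Wiberg's kind, in the IAO basis and the charges are IAO charges, at B3LYP-D3(BJ)/def2-SVP. The structure carries a bond order of 0.28 for N4-C9 at the transition state and a bond order of 0.29 for N1-C3.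

And the bonds already present, C9-C3 and N7-N1? The calculation has a bond order of 2.47 for C9-C3 and a bond order of 2.16 for N7-N1.

Has either new bond got away from the other? N4-C9 and N1-C3 are about equally far along at the transition state, with a synchronicity of 0.99 at the transition state. On average the two forming bonds stand at 22% of their change in bond order at the transition state.

Where does that place the saddle point, and how many stages does the path have? The saddle point is early, and along the path the bonds change in one stage.

Which way do electrons move between the molecules? Partner A has given up 0.06 e of charge at the transition state, and partner B has taken up 0.06 e of charge at the transition state.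

Now the cost of all this. The setting, unless another is named: electronic energy, M06-2X/def2-TZVP//B3LYP-D3(BJ)/def2-SVP, the gas phase, with a barrier measured from the separated molecules. The calculation arrives at a barrier of 20.7 kcal/mol in electronic energy above the separated molecules at M06-2X/def2-TZVP//B3LYP-D3(BJ)/def2-SVP in the gas phase.

What does bending each partner take? The electronic distortion energy of partner B at B3LYP-D3(BJ)/def2-SVP in the gas phase, 9.9 kcal/mol, is smaller than that of partner A, 18.9 kcal/mol. Split into its parts, the 18.9 kcal/mol of electronic energy to distort partner A, the 9.9 kcal/mol of electronic energy to distort partner B and the electronic interaction energy of -17.6 kcal/mol between them add up to the barrier of 11.2 kcal/mol in electronic energy above the separated molecules at B3LYP-D3(BJ)/def2-SVP in the gas phase.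

One question remains: where does the step end? The path closes with a reaction energy that comes to -62.8 kcal/mol in electronic energy between the separate, relaxed molecules of the two sides at M06-2X/def2-TZVP//B3LYP-D3(BJ)/def2-SVP in the gas phase.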